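Of the four bonds that must change in this step, which one is still waiting when the transition state arrives? Start with the reaction as drawn: `C[Se:1]C1CC1.FC(F)(F)[C:6](=[O:4])[O:7][OH:3]>>C[Se@@:1](C1CC1)=[O:3].FC(F)(F)[C:6]([OH:4])=[O:7]`. The step drawn here, read from left to right, is an oxidation of a selenide to the selenoxide by a peracid. Partner A is `C[Se:1]C1CC1`, which bears Se1, and partner B is `[O:4]=[C:6]([O:7][OH:3])C(F)(F)F`, which bears H3, O3, O4, C6 and O7.

Now read the structures. In partner A, Se1 carries a methyl group and a three-membered ring. In partner B, C6 carries a trifluoromethyl group, a double bond to O4 and a single bond to O7, and O7 is joined to O3, which bears H3. What has to break? O3-O7 breaks, and O3-H3 breaks. What has to form? Se1-O3 forms, and H3-O4 forms. Look at C6 as well: in the same step, C6-O4 drops to a single bond and O7-C6 rises to a double bond. So two questions are open. Does O3 reach Se1 while H3 still sits on O3? And which partner pays to change shape?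

Go to the transition state. The optimised structure has Se1-O3 at 2.53 Å and H3-O4 at 1.89 Å and O3-H3 at 0.99 Å and O3-O7 at 1.64 Å at the transition state. Beside these stand an O3-O7 distance of 1.43 Å at the reactant end of the path and an O3-H3 distance of 1.00 Å. How far has each bond come? A word on the yardstick: charges are IAO charges and bond orders are Wiberg bond orders in the IAO basis, at B3LYP-D3(BJ)/def2-SVP. Se1-O3 has made 19% of its change in bond order at the transition state, and O3-O7 has made 28% of its change in bond order. H3-O4 has made 10% of its change in bond order, while O3-H3 has made -9% of its change in bond order. There is your waiting bond. Now the sequence. Along the path O3-H3 lags behind Se1-O3, and along the path O3-O7 changes before O3-H3. What about the hydrogen's two bonds? Along the path H3-O4 and O3-H3 change together. Where does this point lie between reactant and product? The transition state is early, and the path has a single stage.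

Which partner gives electrons? Take the orbitals: the gap from the HOMO of partner B to the LUMO of partner A at B3LYP-D3(BJ)/def2-SVP, 9.2 eV, is larger than the gap from the HOMO of partner A to the LUMO of partner B at B3LYP-D3(BJ)/def2-SVP, 4.0 eV. Then take the charge on selenium, where you find a charge of 0.20 e on Se1 at the reactant end of the path and a charge of 0.33 e on Se1 at the transition state.

What does all this cost? For the energies, the setting, unless another is named: electronic energy, ωB97M-V/def2-TZVP//B3LYP-D3(BJ)/def2-SVP, the gas phase, with a barrier measured from the complex of the two partners. Look at the shape change: the electronic distortion energy of partner B at B3LYP-D3(BJ)/def2-SVP in the gas phase, 9.6 kcal/mol, is larger than that of partner A, 0.4 kcal/mol. Once bent, the two partners meet with an electronic interaction energy of -15.3 kcal/mol between the two distorted partners at the transition state at B3LYP-D3(BJ)/def2-SVP in the gas phase. How high is the climb? The calculation finds a 10.7 kcal/mol barrier above the complex of the two partners, in electronic energy at ωB97M-V/def2-TZVP//B3LYP-D3(BJ)/def2-SVP in the gas phase. And where does the step end? It ends with a reaction energy that comes to -47.3 kcal/mol between the minima at the two ends of the path, in electronic energy at ωB97M-V/def2-TZVP//B3LYP-D3(BJ)/def2-SVP in the gas phase.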